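`CO[C:9]1=[C:2](C)[C@H:1]2CC[C@@H:3]1[C:6]2=[O:7]>>CO[C:9]1=[CH:3]CC[CH:1]=[C:2]1C.[C-:6]#[O+:7]`

`CC(=O)[C:9]1=[C:2](C)[C@@H:1]2CC[C@H:3]1[C:6]2=[O:7]>>CC(=O)[C:9]1=[CH:3]CC[CH:1]=[C:2]1C.[C-:6]#[O+:7]`

Taken from left to right as drawn, the one reaction is a cheletropic loss of carbon monoxide from a cyclic ketone to a diene and so is the other.

Both the methoxy member and the acetyl member have one molecule on the left-hand side, a bicyclic ketone: a six-membered carbon ring spanned by a one-carbon carbonyl bridge. The right-hand side of each holds two molecules, a six-membered ring diene and carbon monoxide. On the left-hand side the bridge carbon C6 is bonded to the ring atoms C1 and C3. Two bonds break, C1-C6 and C3-C6, and C6 stands with O7 in carbon monoxide on the right-hand side; C6-O7 is drawn double in the ketone and triple in carbon monoxide. The ring double bond of the ketone lies between C2 and C9. On the right-hand side C2-C9 drops to a single bond, while C1-C2 rises to a double bond and C9-C3 rises to a double bond. The one group that is changed stands on C9, itself an atom whose bonds change: a methoxy group, attached through its oxygen, in the methoxy member, and an acetyl group, attached through its carbonyl carbon, in the acetyl member. On the left-hand side C9 is bonded to C3, and C3 to C6. On the right-hand side the group sits on C9 as an end of the C9-C3 double bond, next to C2.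

Gas phase and electronic energy are common to the four reaction energies; the structures of reactants and products were optimised once, at B3LYP-D3(BJ)/def2-SVP, and both levels use them; reaction energies are ranked with their signs, the more negative being the lower, and not ranked at 1.0 kcal/mol or less apart; for both members the reaction energy is taken between the separate, relaxed molecules of the two sides, right-hand side less left-hand side.

At M06-2X/def2-TZVP, 2.0 kcal/mol is computed as the reaction energy of the methoxy member, 7.7 kcal/mol as that of the acetyl member; the difference comes to 5.7 kcal/mol, and the lower value belongs to the methoxy member.

At ωB97M-V/def2-TZVP the reaction energy of the methoxy member is 4.6 kcal/mol and that of the acetyl member 10.4 kcal/mol; the methoxy member's reaction energy is the lower of the two, by 5.8 kcal/mol.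

The acetyl member's reaction energy less the methoxy member's equals the energy of an exchange on paper, in which the acetyl member's reaction runs forwards and the methoxy member's backwards.

The methoxy member's reaction energy shifts by +2.6 kcal/mol between M06-2X/def2-TZVP and ωB97M-V/def2-TZVP; the acetyl member's shifts by +2.7 kcal/mol; the difference was +5.7 kcal/mol and becomes +5.8 kcal/mol: a change of 0.1 kcal/mol.

From 264 reactions of this class 320 pairs were formed and counted: a pair's difference changes by a median of 0.3 kcal/mol, against 1.8 kcal/mol for a reaction energy alone, both as sizes; in eight pairs out of ten the change is 0.5 kcal/mol or less; of 173 pairs with a lower member at M06-2X/def2-TZVP, that member is still the lower at ωB97M-V/def2-TZVP in 154, the other one in none, and the call is too close in 19; this pair is part of that count.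

On a further pair from this class, take the difference at ωB97M-V/def2-TZVP to be its value at M06-2X/def2-TZVP: within 0.5 kcal/mol of that value eight times out of ten; the lower member stays the lower in 154 of 173 pairs that can be ranked; for a single reaction energy the median shift is 1.8 kcal/mol, two times the difference's 0.3 kcal/mol or more; the 0.5 kcal/mol reflects how the differences scatter, not how accurate either level is.

This pair: a change of 0.1 kcal/mol in the difference, within the 0.5 kcal/mol that covers eight pairs in ten; the methoxy member stays the lower member, at M06-2X/def2-TZVP and at ωB97M-V/def2-TZVP.

How often such an estimate holds was counted on some computed cases of the class; for further cases it may hold less often.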